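Before any number is trusted, what do the drawn structures say? In `N/[C:9](O)=[C:6](\N)[CH:8]=[O:2]` the carbon C9 bears an amino group and a hydroxyl group and is joined by a double bond to C6. C6 bears a second amino group and the aldehyde carbon C8, whose oxygen is O2. In `N[C:9]1(O)[O:2][CH:8]=[C:6]1N` the oxygen O2 is bonded to C9, so a ring closes. C9-O2 forms. C9-C6 drops to a single bond, C6-C8 rises to a double bond, and C8-O2 drops to a single bond. C9 keeps its amino and hydroxyl groups and now holds two oxygen atoms. At the saddle point the reacting atoms C9, C6, C8 and O2 form a ring of four atoms.

The geometries of the saddle point and of the minima on both sides were optimised at B3LYP-D3(BJ)/def2-SVP; each of the other levels is a single point on those geometries. What has to be fixed before an energy can be read at all? The convention: energies are given in electronic energy at B3LYP-D3(BJ)/def2-SVP in the gas phase, unless something else is named, and a barrier is counted from the minimum at the reactant end of the path.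

How high is the climb to the ring closure, and does the answer depend on who is asked? The calculation gives a barrier of 53.9 kcal/mol in electronic energy above the minimum at the reactant end of the path at B3LYP-D3(BJ)/def2-SVP in the gas phase. As for the other levels, on the geometries optimised at B3LYP-D3(BJ)/def2-SVP, the saddle point's and those of the minima on both sides, the barrier in electronic energy above the minimum at the reactant end of the path in the gas phase comes to 53.4 kcal/mol at B3LYP/def2-SVP, 49.5 kcal/mol at M06-2X/def2-TZVP, 47.7 kcal/mol at ωB97M-V/def2-TZVP and 53.9 kcal/mol at B3LYP-D3(BJ)/def2-SVP.

Where does the path end in energy? At the geometry's own level the calculation gives a reaction energy of 49.7 kcal/mol in electronic energy between the minima at the two ends of the path at B3LYP-D3(BJ)/def2-SVP in the gas phase. With the dispersion term left off it gives a reaction energy of 49.1 kcal/mol in electronic energy between the minima at the two ends of the path at B3LYP/def2-SVP//B3LYP-D3(BJ)/def2-SVP in the gas phase. The next functional yields a reaction energy of 41.7 kcal/mol in electronic energy between the minima at the two ends of the path at M06-2X/def2-TZVP//B3LYP-D3(BJ)/def2-SVP in the gas phase, and the third yields a reaction energy of 41.4 kcal/mol in electronic energy between the minima at the two ends of the path at ωB97M-V/def2-TZVP//B3LYP-D3(BJ)/def2-SVP in the gas phase.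

How does the barrier move against the geometry's own level? According to the calculation, going from B3LYP-D3(BJ)/def2-SVP to B3LYP/def2-SVP//B3LYP-D3(BJ)/def2-SVP, in electronic energy in the gas phase, moves the barrier, counted from the minimum at the reactant end of the path, by 0.5 kcal/mol, which counts as about the same. For the second functional, going from B3LYP-D3(BJ)/def2-SVP to M06-2X/def2-TZVP//B3LYP-D3(BJ)/def2-SVP, in electronic energy in the gas phase, lowers the barrier, counted from the minimum at the reactant end of the path, by 4.4 kcal/mol. For the third, going from B3LYP-D3(BJ)/def2-SVP to ωB97M-V/def2-TZVP//B3LYP-D3(BJ)/def2-SVP, in electronic energy in the gas phase, lowers the barrier, counted from the minimum at the reactant end of the path, by 6.2 kcal/mol.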